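`O=[C:1]=[CH2:5].CSC=[C:7]=[O:8]`

The parent ketene carries two hydrogens at its methylene end C5, and its central carbon C1 bears a carbonyl oxygen; the second ketene has a methylthio group on the carbon next to its central carbon C7, and O8 is its carbonyl oxygen. The step as drawn is `O=[C:1]=[CH2:5].CSC=[C:7]=[O:8]>>CS/C=[C:7]1/[CH2:5][C:1](=O)[O:8]1`. The step drawn here, read from left to right, is a [2+2] cycloaddition of two ketenes to a 4-alkylidene beta-lactone (the diketene type). The product side holds one molecule, `CS/C=[C:7]1/[CH2:5][C:1](=O)[O:8]1`, with one four-membered ring made of three carbons and an oxygen. Two bonds form, each between the two ketenes: C5-C7 joins the methylene end of the parent to the central carbon of the second ketene, and C1-O8 joins the central carbon of the parent to the oxygen of the second. No bond is gone outright. C5-C1 drops to a single bond, and C7-O8 drops to a single bond. The carbon bearing the methylthio group lies outside the ring, double-bonded to C7. Each reaction energy is the difference between the separate, relaxed molecules of the two sides: what the product side has, less what the reactant side has; throughout this class two molecules become one; the geometries, the harmonic frequencies and the energies all come from one level, B3LYP-D3(BJ)/def2-SVP in the gas phase. The electronic reaction energy of this step, -27.1 kcal/mol, becomes -21.9 kcal/mol with zero-point energy: the correction amounts to +5.2 kcal/mol. The correction is a change in zero-point energy, the energy that every vibration keeps even at absolute zero: where two molecules join, part of their translation and rotation turns into new vibrations, which add to the product side's zero-point energy. For the 22,029 computed steps of whatever class in which two molecules become one, the largest with 28 non-hydrogen atoms, the corrections centre on a median of +4.5 kcal/mol, with four in five between +3.4 kcal/mol and +5.6 kcal/mol; so a step of no known class is estimated by its electronic reaction energy plus 4.5 kcal/mol, with 1.1 kcal/mol as the margin. That count is mostly of cycloadditions, though, and a whole class of any kind can lie outside its margin. Among 134 counted steps of this class the median correction is +4.1 kcal/mol; +3.8 kcal/mol to +4.7 kcal/mol holds four in five; this step lies over that range. The reaction energy with zero-point energy of a further step of this class is estimated by its electronic reaction energy plus 4.1 kcal/mol, the margin being 0.6 kcal/mol, as far as that range reaches from the median; the two margins come from how far the corrections scatter; the error of the level itself is in neither. The coarser rule, worked on this step, gives -22.6 kcal/mol where the calculation has -21.9 kcal/mol: 0.7 kcal/mol apart, inside the coarser rule's margin of 1.1 kcal/mol. By the class's median, -27.1 kcal/mol plus 4.1 kcal/mol, the estimate for this step is -23.0 kcal/mol: a gap of 1.1 kcal/mol to the computed -21.9 kcal/mol, outside the class's margin of 0.6 kcal/mol; on this step the rule by the count of molecules is the closer of the two.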